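Both reactants are three-carbon alcohols with the same reacting skeleton. In the methoxy member, `CO[CH2:5][CH2:8][CH2:2][OH:3]`, a methoxy group sits on C5; in the hydrogen member, `[OH:3][CH2:2][CH2:8][CH3:5]`, that position carries a hydrogen. C5 is itself a reacting atom. The C5-H5 bond breaks, as do C8-C2 and O3-H3, while the new bond H5-H3 forms, and the six reacting atoms make up a ring at the transition state. The fragments are dihydrogen, formaldehyde and an alkene, `C=COC` or `C=C`. The written equation for the substituted case is `CO[CH2:5][CH2:8][CH2:2][OH:3]>>CO[CH:5]=[CH2:8].[O:3]=[CH2:2].[H][H]`.

From the structures alone, the forecaster reasoned that H3 on oxygen would leave as a protic hydrogen and H5 on carbon as a hydridic one. C5 was therefore expected to take on partial positive character as H5 departs. The forecaster argued that a lone pair of the methoxy oxygen could feed into that developing vacancy, a support that the hydrogen member would lack. It reasoned further that the enol ether product should be stabilised by its oxygen, and that a share of this would be felt already at the transition state. Inductive withdrawal was expected to count for little against these effects.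

For the energies, the level is ωB97M-V/def2-TZVP//B3LYP-D3(BJ)/def2-SVP in the gas phase and the energies are given in electronic energy, unless something else is named; a barrier is counted from the minimum at the reactant end of the path. On the direction of the effect, the blind forecast that the methoxy member would have the lower barrier holds: the barrier in electronic energy above the minimum at the reactant end of the path at ωB97M-V/def2-TZVP//B3LYP-D3(BJ)/def2-SVP in the gas phase for the methoxy member, 86.5 kcal/mol, is lower than that for the hydrogen member, 92.1 kcal/mol. The calculation gives the size of the effect directly: the barrier in electronic energy above the minimum at the reactant end of the path at ωB97M-V/def2-TZVP//B3LYP-D3(BJ)/def2-SVP in the gas phase of the methoxy member lies 5.6 kcal/mol below that of the hydrogen member. On that size, the blind forecast of 4.0 kcal/mol for the gap by which the methoxy member would lie below the other, both barriers taken in electronic energy above the minimum at the reactant end of the path at ωB97M-V/def2-TZVP//B3LYP-D3(BJ)/def2-SVP in the gas phase, came out 1.6 kcal/mol too small, which counts as a hit.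

The two transition states can now be set side by side, and bond orders are Wiberg bond orders in the IAO basis, at B3LYP-D3(BJ)/def2-SVP. The substituent stands on C5. C5-H5 is the bond to ask about at the outset, and the calculation finds that C5-H5 at the transition state of the hydrogen member, 1.62 Å, is shorter than that bond at the transition state of the methoxy member, 1.87 Å. Within the substituted case, C5-H5 is further along than C8-C2 at the transition state of the methoxy member, and O3-H3 is further along than C8-C2 at the transition state of the methoxy member. In the parent case, at the transition state of the hydrogen member, C5-H5 and O3-H3 are about equally far along. The carbon-carbon cleavage comes next, where C8-C2 at the transition state of the hydrogen member, 2.23 Å, is longer than that bond at the transition state of the methoxy member, 1.99 Å. For the remaining descriptors, the two members are about the same in the H5-H3 distance, the O3-H3 distance, the mean share of their change in bond order that the four forming and breaking bonds have made and the synchronicity, all at the transition state. As to position on the path, the transition state is late in both members. At the product end, the calculation gives that the reaction energy in electronic energy between the minima at the two ends of the path at ωB97M-V/def2-TZVP//B3LYP-D3(BJ)/def2-SVP in the gas phase for the hydrogen member, 56.0 kcal/mol, is higher than that for the methoxy member, 51.2 kcal/mol.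

Which distance at the transition state goes with the barrier in this pair?

In this pair the lower barrier in electronic energy above the minimum at the reactant end of the path at ωB97M-V/def2-TZVP//B3LYP-D3(BJ)/def2-SVP in the gas phase goes with the shorter C8-C2 distance at the transition state.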